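`CCC(C)(C)[C:1]#[CH:2].C[BH:4]C>>CCC(C)(C)/[CH:1]=[CH:2]/[B:4](C)C`

`CCOC(C)(C)[C:1]#[CH:2].C[BH:4]C>>CCOC(C)(C)/[CH:1]=[CH:2]/[B:4](C)C`

The two reactions shown share their class: either one, taken from left to right as drawn, is a hydroboration of an alkyne by a free monomeric borane, boron and hydrogen adding to one side over four centres.

One group separates the two reactions: the ethyl member carries an ethyl group where the ethoxy member carries an ethoxy group, joined through its oxygen. The left-hand side of each reaction holds two molecules. The alkyne has C1 triple-bonded to C2, and C2 is the terminal carbon with its hydrogen. Its partner, the same molecule in both members, is dimethylborane, whose boron B4 holds two methyl groups and the hydrogen H4. The right-hand side of each reaction holds a single molecule, an alkene with boron on it. Reading across, both members gain the same two bonds: C2-B4 puts the boron on the terminal carbon, and C1-H4 puts the hydrogen on the inner alkyne carbon. B4-H4 is lost. C2-C1, triple on the left, is drawn double on the right. The changed group stands on a carbon that also bears two methyl groups, and that carbon is bonded to C1. So the group sits next to C1, on both sides of each reaction, and it is attached to none of the four atoms C1, C2, B4 and H4.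

The same structures, those optimised in the gas phase, are used in both media; neither the kind of energy nor the level changes: each number is an electronic reaction energy at B3LYP-D3(BJ)/def2-SVP; for both members the reaction energy is taken between the separate, relaxed molecules of the two sides, right-hand side less left-hand side; lower means further towards the negative; at 1.0 kcal/mol or less apart, two reaction energies are too close to call.

Taken in the gas phase, the reaction energy is -53.9 kcal/mol in the ethyl member's case and -55.3 kcal/mol in the ethoxy member's; the ethoxy member's reaction energy is the lower of the two, by 1.4 kcal/mol.

The reaction energies in a conductor-like polarizable continuum model of acetonitrile are -51.8 kcal/mol (the ethyl member) and -53.4 kcal/mol (the ethoxy member); the ethoxy member's reaction energy is the lower of the two, by 1.6 kcal/mol.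

Subtracting the ethyl member's reaction energy from the ethoxy member's gives the energy of a formal exchange: the ethoxy member's reaction forwards, the ethyl member's backwards.

Putting the conductor-like model of acetonitrile in place of the gas phase shifts the ethyl member's reaction energy by +2.1 kcal/mol and the ethoxy member's by +1.9 kcal/mol; that takes the difference from -1.4 kcal/mol to -1.6 kcal/mol: a change of 0.2 kcal/mol.

From 50 reactions of this class 75 pairs were formed and counted: 0.2 kcal/mol is the median size of a difference's change, 2.0 kcal/mol that of a reaction energy's shift; in eight pairs out of ten the change is 0.5 kcal/mol or less; a lower member can be named in the gas phase in 50 pairs: in the conductor-like model of acetonitrile the same member is lower in 48, the other in none, and the call is too close in 2; this pair was itself counted.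

In the case of one more pair from this class, take the difference in the conductor-like model of acetonitrile to be its value in the gas phase: within 0.5 kcal/mol of that value eight times out of ten; the lower member stays the lower in 48 of 50 pairs that can be ranked; single reaction energies are shifted at least twice as much, 2.0 kcal/mol against 0.2 kcal/mol in the median; agreement between the two settings is counted; the accuracy of the continuum model is a separate matter.

Held against that rule, this pair's difference changes by 0.2 kcal/mol, within the rule's 0.5 kcal/mol; in the gas phase as in the conductor-like model of acetonitrile, the lower reaction energy belongs to the ethoxy member.

How often such an estimate holds was counted on some computed cases of the class; for further cases it may hold less often.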